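`CCC(=O)[N-:7][N+:3](C)=[CH2:2].CS[C:5]#[CH:6]>>CCC(=O)[N:7]1[N:3](C)[CH2:2][C:5](SC)=[CH:6]1`

`CCC(=O)[N-:7][N+:3](C)=[CH2:2].C[C:5]#[CH:6]>>CCC(=O)[N:7]1[N:3](C)[CH2:2][C:5](C)=[CH:6]1`

The two reactions drawn here belong to one class: read from left to right, each is a 1,3-dipolar cycloaddition of an azomethine imine to an alkyne.

Same in both: the azomethine imine, drawn with a positive charge on N3 and a negative charge on N7. N3 carries a methyl group and is double-bonded to the methylene carbon C2; N7 carries a propanoyl group. The chain C2, N3, N7 is the part of this molecule that reacts. Its partner is a terminal alkyne, with C5 triple-bonded to C6 and C6 carrying the hydrogen. Two bonds form in each reaction: C2-C5 forms and N7-C6 forms. No bond is drawn as breaking. C2-N3 drops to a single bond, and C5-C6 drops to a double bond. The one group that changes sits on C5, joined through sulfur in the methylthio member and through carbon in the methyl member. C5 gains a bond, so the changed group stands directly on a reacting atom. Each product is an uncharged five-membered ring with two adjacent nitrogens. In that ring, N7 still bears the propanoyl group, N3 still bears its methyl group, C2 is a ring methylene, and C5 is double-bonded to C6 and bears the changed group.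

The level and the medium stay the same throughout: B3LYP-D3(BJ)/def2-SVP, in the gas phase; a barrier means, for both members, the height above the separated molecules; both kinds of energy are computed on one set of geometries, optimised at B3LYP-D3(BJ)/def2-SVP, with the harmonic frequencies from there; which barrier is the lower is said only for gaps over 1.0 kcal/mol; to get the zero-point-corrected energy, the harmonic vibrations' zero-point energy is added to the electronic energy.

In electronic energy one finds a barrier of 5.3 kcal/mol for the methylthio member and of 10.4 kcal/mol for the methyl member; between the two lies a gap of 5.1 kcal/mol, the methylthio member being the lower.

The barriers in the zero-point-corrected energy are 6.3 kcal/mol for the methylthio member and 11.6 kcal/mol for the methyl member; the methylthio member's is the lower by 5.3 kcal/mol.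

The change from electronic energy to the zero-point-corrected energy moves the methylthio member's barrier by +1.0 kcal/mol and the methyl member's by +1.2 kcal/mol; with its sign, as the methyl member's barrier less the methylthio member's, the gap reads +5.1 kcal/mol and then +5.3 kcal/mol: a move of 0.2 kcal/mol.

Over 99 counted pairs, made of 121 reactions of this class, 1.0 kcal/mol is the median size of a barrier's move and 0.2 kcal/mol that of a gap's; eight of ten gaps move by 0.3 kcal/mol or less; 71 of the pairs have a gap that is called in electronic energy: in the zero-point-corrected energy the order is kept in 70 of these, turned round in none and too close to call in 1; the count takes in this pair too.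

If a further pair of this class is in question, carry the gap over from electronic energy to the zero-point-corrected energy unchanged and allow 0.3 kcal/mol, which covers eight cases of ten; the barriers themselves move at least twice as far: 1.0 kcal/mol in the median against 0.2 kcal/mol; these numbers leave aside how near the harmonic treatment comes to the truth.

This pair's own move of the gap, 0.2 kcal/mol, lies within the 0.3 kcal/mol that covers eight cases of ten; the order of the two holds, with the methylthio member the lower in electronic energy as in the zero-point-corrected energy.

How often such an estimate holds was counted on some computed cases of the class; for further cases it may hold less often.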